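Student: How high is the barrier when these two molecules close a ring, and how much does that number differ from one level of theory to another?

Tutor: Begin with the drawing, `N[C:6](N)=[N:2]O.C/[CH:9]=[CH:5]\N>>C[C@@H:9]1[N:2](O)[C:6](N)(N)[C@@H:5]1N`. C6 carries two amino groups and a double bond to N2, and N2 carries a hydroxyl group. In the other molecule, C9 carries a methyl group, C5 carries an amino group, and a double bond joins the two. Now compare the two sides of the arrow. C5-C6 forms and C9-N2 forms, so the product holds a ring of four atoms: C5, C6, N2 and C9. C5-C9 drops to a single bond, and C6-N2 drops to a single bond.

At the saddle point, the reacting atoms form a ring of four atoms. That saddle point and the minima on both sides were optimised at B3LYP-D3(BJ)/def2-SVP, and every other level is a single point on those geometries. Two questions are open. What barrier does the geometry's own level give, and what do the other levels give?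

The level is B3LYP-D3(BJ)/def2-SVP in the gas phase and the energies are given in electronic energy, unless something else is named; a barrier is counted from the separated molecules. For the geometry's own level, the calculation gives a barrier of 59.6 kcal/mol in electronic energy above the separated molecules at B3LYP-D3(BJ)/def2-SVP in the gas phase.

The next level keeps the basis set and leaves out the dispersion term. Here the calculation arrives at a barrier of 66.9 kcal/mol in electronic energy above the separated molecules at B3LYP/def2-SVP//B3LYP-D3(BJ)/def2-SVP in the gas phase. What does that term do to the barrier? At B3LYP-D3(BJ)/def2-SVP, in electronic energy, the D3(BJ) dispersion term lowers the barrier, counted from the separated molecules, by 7.4 kcal/mol.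

The last level changes both the functional and the basis set. For this step it yields a barrier of 64.7 kcal/mol in electronic energy above the separated molecules at ωB97M-V/def2-TZVP//B3LYP-D3(BJ)/def2-SVP in the gas phase. Set against the geometry's own level, in electronic energy in the gas phase, the change from B3LYP-D3(BJ)/def2-SVP to ωB97M-V/def2-TZVP//B3LYP-D3(BJ)/def2-SVP raises the barrier, counted from the separated molecules, by 5.2 kcal/mol.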